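Around the reacting atoms, the drawing `C[CH:1](C)[C:4](O)(O)[C:2](=O)O>>C[C:1](C)=[C:4](O)O.O=[CH:2]O` offers three carbons to read. C4 bears two hydroxyl groups. Its neighbour C1 bears two methyl groups and one hydrogen, H1. Its other neighbour C2 is the carbon of a carboxylic acid group, with a doubly bonded oxygen and a hydroxyl group. In this step a carbon-hydrogen bond forms, a carbon-carbon bond breaks, a carbon-hydrogen bond breaks and a carbon-carbon single bond becomes a double bond; the steps of its class, steps that start from one molecule, taken from two public data sets and computed anew, all share this pattern of bonds between the same elements. For the class it counts which bonds change and which of them share an atom, nothing else in the molecule; no member has more than 10 non-hydrogen atoms. The reactant is one open-chain carboxylic acid, and the products are two molecules, an alkene and formic acid. Neither C4 nor C2 carries a hydrogen in the reactant, so H1 is the one carbon-bound hydrogen on the reacting atoms. The C4-C2 bond breaks, which cuts the carboxylic acid carbon away from the chain. The C1-H1 bond breaks and the C2-H1 bond forms, in the same step. At the saddle point the reacting atoms C1, C4, C2 and H1 form a ring of four atoms. The C4-C1 bond rises to a double bond, and the new alkene has both methyl groups at one end, on C1, and both hydroxyl groups at the other, on C4. C2 now bears the former H1 where C4 stood, and that carbon is the one carbon of the formic acid. In this class one molecule passes through the saddle point; its barriers here are measured from the minimum at the reactant end of the path, at B3LYP-D3(BJ)/def2-SVP, on that level's own geometries and harmonic frequencies, the gas ideal at 1 atm, 298.15 K. The Gibbs free energy of activation is the electronic barrier plus the changes in zero-point energy and thermal enthalpy, plus the entropy term, which is minus the temperature times the change in entropy. A correction of -3.1 kcal/mol leads from this step's barrier of 82.5 kcal/mol in electronic energy to 79.4 kcal/mol in free energy. The class is counted over 270 steps: their median correction is -3.1 kcal/mol, and four in five of them fall between -6.1 kcal/mol and -2.0 kcal/mol; the step told here lies inside that range. For a further step of the class: its electronic barrier less 3.1 kcal/mol, margin 3.0 kcal/mol: enough in at least four of five counted steps. Applied here the rule yields 79.4 kcal/mol, the calculation 79.4 kcal/mol; that leaves 0.0 kcal/mol, which is inside the margin.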